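Question: which bonds does the step below make and lose, and what does it come to in energy?

In `C=CC[N+:3](=[CH2:8])[O-:9].CO[C:1](C)=[CH2:7]>>C=CC[N:3]1[CH2:8][C@@:1](C)(OC)[CH2:7][O:9]1`, an allyl group sits on N3, next to the reacting atoms C8 and O9, while a methyl group and a methoxy group sit on the reacting atom C1, and C7 is an unsubstituted methylene end. The step drawn here, read from left to right, is a 1,3-dipolar cycloaddition of a nitrone to an alkene.

Two molecules stand on the left. The nitrone `C=CC[N+:3](=[CH2:8])[O-:9]` is open-chain: C8 is a methylene carbon double-bonded to N3, N3 bears the formal positive charge, and O9 bears the formal negative charge. The alkene `[CH2:7]=[C:1](C)OC` is a methyl enol ether with its double bond between C1 and C7. One molecule stands on the right: `C=CC[N:3]1[CH2:8][C@@:1](C)(OC)[CH2:7][O:9]1`, a five-membered ring of N3, C8, C1, C7 and O9 with no formal charge on any atom. Two bonds are new on the product side. C8-C1 forms between the methylene carbon of the nitrone and the substituted alkene carbon, and O9-C7 forms between the nitrone oxygen and the methylene end of the alkene. On the same drawing, C8-N3 drops to a single bond and C1-C7 drops to a single bond. C1 becomes a stereocentre, drawn with one defined configuration.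

In this class two molecules become one; everything here is at B3LYP-D3(BJ)/def2-SVP in the gas phase, the geometries and harmonic frequencies too; for both reaction energies the reactant side's energy is taken off the product side's: a difference between the separate, relaxed molecules of the two sides; free energies are for ideal gases at 298.15 K, each species at 1 atm. For this step the calculation gives a reaction energy of -23.9 kcal/mol in electronic energy and of -6.5 kcal/mol in free energy: its correction is +17.4 kcal/mol. By itself the entropy term is +14.5 kcal/mol: of two molecules' translation and rotation only one molecule's is left in the product; beside the entropy term stands +2.9 kcal/mol of zero-point energy and thermal enthalpy. Across all classes, over 22,021 computed steps in which two molecules become one (none larger than 28 non-hydrogen atoms), the corrections have their median at +18.1 kcal/mol; +16.1 kcal/mol to +19.7 kcal/mol holds four in five; for a similar step of a class not counted here: add 18.1 kcal/mol to its electronic reaction energy; margin 2.0 kcal/mol. That margin comes from the classes counted, most of them cycloadditions, and does not hold for every class: many steps that join two molecules add only about 15 kcal/mol. Within the class, over 493 counted steps, the correction has its median at +17.5 kcal/mol; +16.6 kcal/mol to +18.5 kcal/mol holds four of five; this step lies inside that range. The reaction energy in free energy of a further step of this class is estimated by its electronic reaction energy plus 17.5 kcal/mol, the margin being 1.0 kcal/mol (how far that range reaches from its median); the two margins come from how far the corrections scatter; the error of the level itself is in neither. Here the rule by the count of molecules yields -5.8 kcal/mol and the calculation -6.5 kcal/mol: a gap of 0.7 kcal/mol, inside that rule's margin of 2.0 kcal/mol. The class's rule yields -23.9 kcal/mol plus 17.5 kcal/mol, that is -6.4 kcal/mol, and leaves 0.1 kcal/mol to the computed -6.5 kcal/mol: inside the class's margin of 1.0 kcal/mol; of the two the class's rule lands nearer.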